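Begin at the reactant end of the path, before any bond has started to change. One molecule stands there and one molecule stands at the other end, drawn here with labels on the reacting atoms: `CCC[C:2](=O)[O:1]/[C:9](C)=[CH:6]\[C:4](C(F)(F)F)=[O:5]>>CCC[C:2](=O)[O:5]/[C:4](C(F)(F)F)=[CH:6]\[C:9](C)=[O:1]`.

As drawn, from left to right, this step is a 1,5-shift of an acyl group between the two oxygens of an enol ester of a 1,3-dicarbonyl compound.

What is joined to what in the reactant? O1 is the ester oxygen, and it links the carbonyl carbon C2 to the alkene carbon C9. C2 bears a propyl chain and a doubly bonded oxygen that has no label. C9 bears a methyl group and a double bond to C6, and C6 bears one hydrogen. A single bond joins C6 to C4. C4 bears a trifluoromethyl group and a double bond to O5, so O5 is a ketone oxygen.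

Which bonds form and which break? O5-C2 forms and O1-C2 breaks. Both are bonds to C2, the carbon that passes from one oxygen to the other. The propyl chain and the unlabelled oxygen stay on C2 throughout, and the drawn structures show no other bond made or lost.

What becomes of the chain between the two oxygens? Its three carbons, C9, C6 and C4, stay joined in the same sequence, while the double bonds change places. C9-O1 rises to a double bond, and C4-C6 rises to a double bond. O5-C4 drops to a single bond, and C6-C9 drops to a single bond.

What stands at the product end? O5 is now the ester oxygen, linking C2 to C4. C4 bears the trifluoromethyl group and a double bond to C6. C6 still bears its hydrogen. C9 bears the methyl group and a double bond to O1, so O1 is now a ketone oxygen and C9 the carbon of a methyl ketone.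

Are the two ends the same molecule? They are two different molecules. In the reactant the ester oxygen sits on the carbon with the methyl group, and the ketone carbon bears the trifluoromethyl group. In the product the ester oxygen sits on the carbon with the trifluoromethyl group, and the ketone carbon bears the methyl group.

Counted from the minimum at the reactant end of the path, the energies are electronic, at B3LYP-D3(BJ)/def2-SVP in the gas phase; how far a bond has come is measured by the share made of its change in Wiberg bond order from end to end of the path.

This step's barrier is 12.1 kcal/mol and its reaction energy -0.8 kcal/mol.

The saddle point in numbers: O5-C2 1.81 Å (bond order 0.41) and O1-C2 1.79 Å (bond order 0.43).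

There the two forming and breaking bonds have come 50% of their way on the mean; in its class, 73 steps computed alike, the median is 50% and eight of ten lie between 49% and 51%: this step lies at that median.

Of these steps the half with a reaction energy of +0.3 kcal/mol or under has its saddle points at a median of 50%, the other half at 51%: within a point of each other: in this class the two halves do not part; this step is of the half with the lower reaction energies.

Beside two other classes computed alike, from the most downhill on, each with its median reaction energy and the median of how far the bonds have come at its saddle points: an allylboration of an aldehyde, 67 steps: -36.4 kcal/mol, 38%; a [3,3]-sigmatropic rearrangement of an allylic cyanate or thiocyanate to an isocyanate or isothiocyanate, 162 steps: -29.8 kcal/mol, 38%; this step's class, 73 steps: +0.3 kcal/mol, 50%.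

On a next step of this step's class allow for one point to either side of the class's median: eight of ten or more of its steps lie within that.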